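The methyl member: `C[C:7]#[N+:5][O-:2].C[C:1]1=[CH:8]CCCC1=O>>C[C:7]1=[N:5][O:2][C@H:8]2CCCC(=O)[C@@:1]12C`

The methoxy member: `C[C:7]#[N+:5][O-:2].CO[C:1]1=[CH:8]CCCC1=O>>CO[C@@:1]12C(=O)CCC[C@@H:8]1[O:2][N:5]=[C:7]2C`

Each of the two reactions drawn here, read from left to right, is a 1,3-dipolar cycloaddition of a nitrile oxide to an alkene.

The one change between the two drawings is the group on C1: a methyl group in the methyl member, a methoxy group in the methoxy member, bonded to C1 through its oxygen. The partner common to both is acetonitrile oxide, the chain C7, N5, O2, with a methyl group on C7, a formal plus charge on N5 and a formal minus charge on O2. The varied partner is a cyclohexenone: a six-membered ring holding a ketone, with C1 bonded to the ketone carbon and joined to C8 by the ring double bond. C8 carries one hydrogen. In both reactions two bonds form, C7-C1 and O2-C8. C1-C8 drops to a single bond, and C7-N5 is drawn triple on the left and double on the right. No bond is drawn as breaking outright. The changed group sits directly on C1, an atom that gains a bond. Each product is a bicycle: an isoxazoline ring of C7, N5, O2, C8 and C1 that shares C1 and C8 with a cyclohexanone ring. In it, C1 carries no hydrogen and holds C7, C8, the ketone carbon and the changed group.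

For either member a barrier is the height above the separated molecules; no structure is optimised anew for either level: the geometries are those of B3LYP-D3(BJ)/def2-SVP; two barriers that lie 1.0 kcal/mol or less apart count as too close to call; every barrier below is an electronic energy in the gas phase.

At B3LYP-D3(BJ)/def2-SVP the barrier is 6.5 kcal/mol for the methyl member and 8.4 kcal/mol for the methoxy member, a gap of 1.9 kcal/mol with the methyl member as the lower.

For the methyl member the barrier at ωB97M-V/def2-TZVP is 10.6 kcal/mol, for the methoxy member it is 12.5 kcal/mol; between the two lies a gap of 1.9 kcal/mol, the methyl member being the lower.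

With the change of level the methyl member's barrier moves by +4.1 kcal/mol and the methoxy member's by +4.1 kcal/mol; the gap, the methoxy member's barrier less the methyl member's, stays at +1.9 kcal/mol: no move, to the tenth.

Among 781 counted pairs that 884 reactions of the class form, a barrier's move has a median size of 4.8 kcal/mol, a gap's move one of 0.3 kcal/mol, and eight of ten gaps move by no more than 0.6 kcal/mol; 445 of the pairs have a gap that is called at B3LYP-D3(BJ)/def2-SVP: at ωB97M-V/def2-TZVP the order is kept in 409 of these, turned round in none and too close to call in 36; this pair is one of those counted.

Where a further pair of the class comes in, the gap at ωB97M-V/def2-TZVP is estimated as the gap at B3LYP-D3(BJ)/def2-SVP, plus or minus 0.6 kcal/mol in eight cases of ten; a single barrier is another matter: its median move, 4.8 kcal/mol, is at least twice the gap's, 0.3 kcal/mol; the 0.6 kcal/mol comes from the spread of the gaps' moves and holds nothing of the error of either level.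

With 0.0 kcal/mol, the move of this pair's gap lies within the 0.6 kcal/mol that eight of ten keep; the pair's order holds: the methyl member has the lower barrier at B3LYP-D3(BJ)/def2-SVP and at ωB97M-V/def2-TZVP.

How often such an estimate holds was counted on some computed cases of the class; for further cases it may hold less often.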